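Start with what sits on the reacting carbons of `CC(=O)N(C)[C:4](C)=[CH2:3]`. C3 is a bare methylene end with two hydrogens and nothing else on it. C4, at the other end of the double bond, carries two substituents: a methyl group and an amide nitrogen. That nitrogen holds a methyl group of its own and an acetyl group, so the carbonyl stands one atom away from C4 and is untouched in the drawn change.

The other partner, `[CH:8]#[N+:6][CH2-:9]`, is a chain of three heavy atoms with hydrogens as its only substituents. C8 at one end carries one hydrogen and is triple-bonded to N6 in the middle, and N6 bears the formal positive charge. C9 at the far end carries two hydrogens and the formal negative charge.

The whole change is drawn as `[CH:8]#[N+:6][CH2-:9].CC(=O)N(C)[C:4](C)=[CH2:3]>>CC(=O)N(C)[C@@:4]1(C)[CH2:9][N:6]=[CH:8][CH2:3]1`. The two molecules join end to end in one step: C8-C3 forms between the one-hydrogen end of the chain and the methylene end of the double bond, C9-C4 forms between the two-hydrogen end of the chain and the substituted carbon, and C3-C4 drops to a single bond.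

The product, `CC(=O)N(C)[C@@:4]1(C)[CH2:9][N:6]=[CH:8][CH2:3]1`, is a five-membered ring with one nitrogen in it. Going round it, the atoms run C4, C9, N6, C8, C3 and back to C4. Its one ring double bond joins the nitrogen to the carbon that keeps its hydrogen, which makes it a cyclic imine, and both formal charges are gone. C3 and C9 are now ring methylenes, with C4 as their shared neighbour. C4 keeps its methyl group and its amide nitrogen, with the acetyl group and the methyl group on that nitrogen intact outside the ring. With four different neighbours, C4 is now a stereocentre.

30 reactions that we have computed ourselves make up a card of this reaction's class: each, as drawn, a 1,3-dipolar cycloaddition of a nitrile ylide to an alkene, each with a path that joins its two ends; all of them are computed here along the path that bonds the substituted carbon of the alkene to the ylide carbon of the dipole, and pair a nitrile ylide with a 1,1-disubstituted alkene or a monosubstituted alkene. Energies are electronic energies at ωB97M-V/def2-TZVP//B3LYP-D3(BJ)/def2-SVP in the gas phase; a barrier counts from the separated molecules. The card's barriers have a median of 5.5 kcal/mol; eight of ten lie between -1.1 kcal/mol and 11.5 kcal/mol. The card's test on itself: each member is left out in turn and given the median of the others; the mean absolute error is 4.8 kcal/mol, and 17% of the estimates lie within two kcal/mol. The card's estimate for this reaction, made without it, comes to 5.0 kcal/mol. Computed for this reaction itself, the barrier is 11.0 kcal/mol. That lies inside the span of the card's middle eight tenths. At 6.0 kcal/mol too low, the estimate's miss is larger than the card's mean error of 4.8 kcal/mol. At the saddle point, C8-C3: between 2.30 Å and 2.39 Å in eight of ten of the card's reactions, 2.34 Å by the card's estimate, 2.31 Å in the calculation; C9-C4: between 2.47 Å and 2.79 Å in eight of ten of the card's reactions, 2.59 Å by the card's estimate, 2.53 Å in the calculation. By how far its bonds have changed, this is an early transition state.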